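`Fc1c(F)c(F)c([C:5]2=[CH:3][CH2:2][CH2:8]2)c(F)c1F>>Fc1c(F)c(F)c([C:5]([CH:3]=[CH2:2])=[CH2:8])c(F)c1F`

`N#Cc1cccc([C:5]2=[CH:3][CH2:2][CH2:8]2)c1>>N#Cc1cccc([C:5]([CH:3]=[CH2:2])=[CH2:8])c1`

Each of the two reactions drawn here, read from left to right, is an electrocyclic ring opening of a cyclobutene.

The single change between the two structures is the aryl group on C5: the pentafluorophenyl member carries a pentafluorophenyl ring there, the 3-cyanophenyl member a 3-cyanophenyl ring. Each reactant is an aryl-substituted cyclobutene, a four-membered carbon ring with one double bond and the aryl group on one alkene carbon. Going round the ring by label: C5 is double-bonded to C3, C3 is joined to C2, C2 to C8, and C8 back to C5. C3 carries one hydrogen; C2 and C8 are methylene carbons. The bond changes are drawn alike for both members. C2-C8 breaks, the ring opens at that bond, and no new connection between atoms appears. C3-C5 drops to a single bond, C2-C3 rises to a double bond, and C5-C8 rises to a double bond. The aryl group is attached directly to C5, and C5 is next to C8, one end of the breaking bond. In the pentafluorophenyl ring, fluorine occupies all five remaining ring positions; in the 3-cyanophenyl ring, the cyano group stands meta to the ring carbon attached to C5. Each product is an open-chain butadiene with the aryl group on an inner carbon: C8 and C2 are the terminal methylene carbons, and C3-C5 links the two double bonds.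

Both members' barriers are counted from the reactant at its lowest located minimum; electronic energy and the level B3LYP-D3(BJ)/def2-SVP apply to every barrier here; a gap is called only where it is larger than 1.0 kcal/mol; the geometries come from the gas phase for both media. In the gas phase the barrier is 36.9 kcal/mol for the pentafluorophenyl member and 35.4 kcal/mol for the 3-cyanophenyl member, a gap of 1.5 kcal/mol with the 3-cyanophenyl member as the lower. In a conductor-like polarizable continuum model of toluene the calculation gives 36.7 kcal/mol for the pentafluorophenyl member and 35.4 kcal/mol for the 3-cyanophenyl member: the two lie 1.3 kcal/mol apart, and the 3-cyanophenyl member has the lower barrier. Going from the gas phase to the conductor-like model of toluene, the barrier of the pentafluorophenyl member moves by -0.2 kcal/mol, that of the 3-cyanophenyl member by 0.0 kcal/mol: the gap (the 3-cyanophenyl member's barrier less the pentafluorophenyl member's) goes from -1.5 kcal/mol to -1.3 kcal/mol and so moves by 0.2 kcal/mol. Among 177 counted pairs that 120 reactions of the class form, the median size of a barrier's move is 0.1 kcal/mol, that of a gap's move 0.1 kcal/mol; 0.2 kcal/mol or less is the move of eight gaps in ten; counted over the 110 pairs whose gap is called in the gas phase: the same order in the conductor-like model of toluene in 108, the other order in none, too close to call in 2; this pair is one of those counted. Where a further pair of the class comes in, the gap in the conductor-like model of toluene is usually found within 0.2 kcal/mol of the gap in the gas phase; the barriers themselves move no further in this class: 0.1 kcal/mol in the median against 0.1 kcal/mol; the 0.2 kcal/mol comes from the spread of the gaps' moves and says nothing of the error of the continuum model. For this pair the gap's move is 0.2 kcal/mol: within the 0.2 kcal/mol that covers eight cases of ten; the pair's order holds: the 3-cyanophenyl member has the lower barrier in the gas phase and in the conductor-like model of toluene.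

How often such an estimate holds was counted on some computed cases of the class; for further cases it may hold less often.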